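`CCC(=O)[CH:4](C(=O)CC)[CH2:8][S@:2](C)=[O:9]`

C4 carries two ketone carbonyl groups, each ending in an ethyl group, as well as H4 and the methylene carbon C8. C8 is bonded to the sulfur S2, which bears a methyl group and the oxygen O9. The reaction as drawn is `CCC(=O)[CH:4](C(=O)CC)[CH2:8][S@:2](C)=[O:9]>>CCC(=O)[C:4](C(=O)CC)=[CH2:8].C[S:2][OH:9]`. As drawn, from left to right, this step is a sulfoxide syn elimination. Across the arrow, the H4-O9 bond forms, the H4-C4 bond breaks, the C8-S2 bond breaks, S2-O9 drops to a single bond, and C4-C8 rises to a double bond.

From the structures, the forecaster reasoned that H4 would be strongly acidic between its two carbonyl groups. It expected negative character to develop on C4 as H4 left toward O9, and it thought that both carbonyl groups would spread that charge. The forecaster argued that this should put the barrier below that of a plain alkyl sulfoxide. The forecaster assumed that the primary carbon C8 would offer no further help. For the overall energy, the forecaster thought that the sulfur fragment would be a poor product with a weak sulfur-oxygen bond. It expected the conjugation of the new double bond with both ketones to recover part of that cost, and it concluded that the products would still lie above the reactant.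

Energies are given in electronic energy at ωB97M-V/def2-TZVP//B3LYP-D3(BJ)/def2-SVP in the gas phase and a barrier is counted from the reactant at its lowest located minimum, unless something else is named. For the climb to the saddle point, the calculation gives a barrier of 19.3 kcal/mol above the reactant at its lowest located minimum, in electronic energy at ωB97M-V/def2-TZVP//B3LYP-D3(BJ)/def2-SVP in the gas phase. The blind forecast of 23.0 kcal/mol for the barrier in electronic energy above the reactant at its lowest located minimum at ωB97M-V/def2-TZVP//B3LYP-D3(BJ)/def2-SVP in the gas phase lies 3.7 kcal/mol over the calculated value.

The path itself starts from a minimum of its own, and from that point the calculation reports a barrier of 17.1 kcal/mol above the minimum at the reactant end of the path, in electronic energy at ωB97M-V/def2-TZVP//B3LYP-D3(BJ)/def2-SVP in the gas phase.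

The choice of functional and basis set is the next variable. Keeping the structures of the saddle point and of the minima on both sides as B3LYP-D3(BJ)/def2-SVP gave them, the barrier in electronic energy above the reactant at its lowest located minimum in the gas phase is 11.3 kcal/mol at B3LYP-D3(BJ)/def2-SVP, 15.4 kcal/mol at B3LYP/6-31G(d), 18.0 kcal/mol at M06-2X/def2-TZVP, 13.3 kcal/mol at ωB97X-D/def2-SVP and 19.3 kcal/mol at ωB97M-V/def2-TZVP. Each level also stands at a distance from the one that produced the geometries. First, with B3LYP-D3(BJ)/def2-SVP as the reference, B3LYP/6-31G(d)//B3LYP-D3(BJ)/def2-SVP gives a barrier, counted from the reactant at its lowest located minimum, that is 4.1 kcal/mol higher, in electronic energy in the gas phase. Second, with B3LYP-D3(BJ)/def2-SVP as the reference, ωB97X-D/def2-SVP//B3LYP-D3(BJ)/def2-SVP gives a barrier, counted from the reactant at its lowest located minimum, that is 2.0 kcal/mol higher, in electronic energy in the gas phase. Third, with B3LYP-D3(BJ)/def2-SVP as the reference, M06-2X/def2-TZVP//B3LYP-D3(BJ)/def2-SVP gives a barrier, counted from the reactant at its lowest located minimum, that is 6.7 kcal/mol higher, in electronic energy in the gas phase.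

Continuum solvent comes last, with two solvents and two models for each. Beginning with the first solvent, the barrier, counted from the reactant at its lowest located minimum, moves by 0.4 kcal/mol on the way from the gas phase into a conductor-like polarizable continuum model of acetonitrile, at B3LYP-D3(BJ)/def2-SVP, in electronic energy: the two values count as about the same, and the barrier, counted from the reactant at its lowest located minimum, moves by 0.8 kcal/mol on the way from the gas phase into the SMD (solvation model based on density) continuum model of acetonitrile, at B3LYP-D3(BJ)/def2-SVP, in electronic energy: the two values count as about the same. For the second solvent, the barrier, counted from the reactant at its lowest located minimum, moves by 0.2 kcal/mol on the way from the gas phase into a conductor-like polarizable continuum model of toluene, at B3LYP-D3(BJ)/def2-SVP, in electronic energy: the two values count as about the same, and the barrier, counted from the reactant at its lowest located minimum, moves by 0.4 kcal/mol on the way from the gas phase into the SMD (solvation model based on density) continuum model of toluene, at B3LYP-D3(BJ)/def2-SVP, in electronic energy: the two values count as about the same.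

The step ends at the alkene and the sulfur fragment. The path has a 12.4 kcal/mol reaction energy between the minima at the two ends of the path, in electronic energy at ωB97M-V/def2-TZVP//B3LYP-D3(BJ)/def2-SVP in the gas phase. The geometry's own functional gives a 0.8 kcal/mol reaction energy between the minima at the two ends of the path, in electronic energy at B3LYP-D3(BJ)/def2-SVP in the gas phase. The products show a 20.8 kcal/mol reaction energy between the separate, relaxed molecules of the two sides, in electronic energy at ωB97M-V/def2-TZVP//B3LYP-D3(BJ)/def2-SVP in the gas phase. The blind forecast of 6.0 kcal/mol for the reaction energy in electronic energy between the separate, relaxed molecules of the two sides at ωB97M-V/def2-TZVP//B3LYP-D3(BJ)/def2-SVP in the gas phase lies 14.8 kcal/mol under the calculated value.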